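As drawn in `O=[C:9]1[CH:3]=[C:7](c2ccccc2)[C@H:8]1C1OCCO1>>O=[C:9]=[CH:3]/[C:7](c1ccccc1)=[CH:8]/C1OCCO1`, a dioxolane ring, attached through the carbon between its two oxygens, stands on C8, which also carries one hydrogen and is a stereogenic centre, and a phenyl group stands on the neighbouring C7. C3, bonded to C7 by a carbon-carbon double bond, carries one hydrogen. C9 is a carbonyl carbon, bonded to C3 on one side and to C8 on the other. The reactant is a four-membered cyclic ketone with one double bond in its ring. The reaction opens that ring in one step: C9-C8 breaks, and the four ring carbons remain as an open chain. In the same step, C3-C7 drops to a single bond, while C9-C3 and C7-C8 each rise to a double bond. The product is new in two places. At one end of the chain, C9 now has two double bonds, one to its oxygen and one to C3, and no other substituent. At the other, C8 has lost its bond to C9 and is now an alkene carbon, doubly bonded to C7.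

This reaction's class has a card (the numbers of one class's reactions, counted together), which rests on 31 reactions of our own computing; each is, as drawn, an electrocyclic ring opening of a cyclobutenone to a vinylketene; these reactions all start from a cyclobutenone with one group or two groups at position 4 and a substituted alkyl group at position 3 or 4; for each the path counted is the one that forms the new stereogenic double bond in the (Z) form. The level is ωB97M-V/def2-TZVP//B3LYP-D3(BJ)/def2-SVP in the gas phase, the energies are electronic, and a barrier counts from the minimum at the reactant end of the path. The card's median barrier is 30.5 kcal/mol, and eight of ten of its barriers lie between 24.9 kcal/mol and 32.5 kcal/mol. For a member left out, the estimate by the others' median lies 3.1 kcal/mol from its calculated barrier on the mean; it comes within two kcal/mol for 45% of the members. Without this reaction in the count the card's median, its estimate, is 30.7 kcal/mol. 28.6 kcal/mol is the barrier from this reaction's own calculation. The range of eight in ten of the card's barriers has this one inside it. By 2.1 kcal/mol the estimate is too high: a miss smaller than the card's mean error, 3.1 kcal/mol. At the saddle point, in eight of ten of the card's reactions C9-C8 measures between 2.09 Å and 2.18 Å; the card's estimate is 2.12 Å, the calculated length 2.13 Å.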